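`NC(=O)[CH:7]=[CH2:4].C1CCC([C:2](=[O:5])[O:9][OH:1])C1`

The alkene in this step has two different ends: C4 is a bare methylene carbon, and C7 holds one hydrogen and the amide group, whose carbonyl carbon is bonded directly to C7. The other partner has a chain of atoms running from its ring to a hydrogen: the cyclopentane ring is bonded to C2, C2 carries the carbonyl oxygen O5 and the single-bonded O9, O9 is bonded to O1, and O1 holds H1. As drawn, the reaction is `NC(=O)[CH:7]=[CH2:4].C1CCC([C:2](=[O:5])[O:9][OH:1])C1>>NC(=O)[C@@H:7]1[CH2:4][O:1]1.C1CCC([C:2]([OH:5])=[O:9])C1`. As drawn, from left to right, this step is an epoxidation of an alkene by a peracid (the Prilezhaev reaction).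

Comparing the two sides of the drawing gives the list of changes. C4-O1 and C7-O1 form, and O1 is bonded to both C4 and C7 in `NC(=O)[C@@H:7]1[CH2:4][O:1]1`. O1-O9 and O1-H1 break. H1-O5 forms, and the hydrogen stands on O5 in `[O:9]=[C:2]([OH:5])C1CCCC1`. C4-C7 drops to a single bond, C2-O5 drops to a single bond, and O9-C2 rises to a double bond.

Following the path needs a convention for its numbers. Barriers are counted from the complex of the two partners; unless something else is named they are given in electronic energy, in the gas phase, at B3LYP-D3(BJ)/def2-SVP. The bond orders are of Wiberg's kind, in the IAO basis and the charges are IAO charges. The atoms to watch are O1, C4 and C7, and beside them O9 and H1. 26% into the stretch of the path in which the bonds change, the electronic energy at B3LYP-D3(BJ)/def2-SVP in the gas phase stands at 20.5 kcal/mol above the complex of the two partners; C4-O1 is 2.21 Å long (bond order 0.21), C7-O1 is 2.14 Å long (0.21), H1-O5 is 1.66 Å long (0.12), O1-H1 is 1.00 Å long (0.73), O1-O9 is 1.74 Å long (0.64).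

Where does the transition state lie? The transition state comes at 37% of the stretch of the path in which the bonds change. The path has a single stage.

How far have the bond changes come at that point? Judged by how far the bond changes have come at the transition state, 28% on average (under 40% early, over 60% late), the transition state is early; the per cent of the stretch says where it lies on the way, which is another measure.

Which of the two new bonds to O1 has come further there? C7-O1 and C4-O1 are about equally far along at the transition state.

How high does the transition state stand? The calculation gives a 21.7 kcal/mol barrier in electronic energy above the complex of the two partners at B3LYP-D3(BJ)/def2-SVP in the gas phase. Beside it stands a 31.5 kcal/mol barrier in electronic energy above the complex of the two partners at ωB97M-V/def2-TZVP//B3LYP-D3(BJ)/def2-SVP in the gas phase.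

Do the bonds change together or one after the other? Along the path O1-O9 changes before H1-O5, and along the path O1-O9 changes before O1-H1. Turning to C4-O1 and C7-O1, along the path C4-O1 changes before H1-O5, and along the path H1-O5 lags behind C7-O1. On the stretch itself, O1-O9 is half changed at 38% of the stretch of the path in which the bonds change, and H1-O5 is half changed at 81% of that stretch.

Where does H1, which has to pass from O1 to O5, stand in all this? Along the path H1-O5 and O1-H1 change together.

Now the bonds to read are H1-O5 and O1-H1, with O1-O9 beside them. 77% into the stretch of the path in which the bonds change, the electronic energy at B3LYP-D3(BJ)/def2-SVP in the gas phase stands at 0.5 kcal/mol below the complex of the two partners; C4-O1 is 1.69 Å long (bond order 0.78), C7-O1 is 1.65 Å long (0.75), H1-O5 is 1.39 Å long (0.35), O1-H1 is 1.17 Å long (0.50), O1-O9 is 2.22 Å long (0.07). At 77% of that stretch the path is not yet at its end: the energy there lies 49.8 kcal/mol above the minimum at the product end of the path. The step as a whole comes with a reaction energy in electronic energy between the minima at the two ends of the path at B3LYP-D3(BJ)/def2-SVP in the gas phase that comes to -50.3 kcal/mol.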